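`O[c:3]1[c:7](O)[c:1](O)[nH][c:4]1O`

Which bonds have to be made and broken among C1, C3, C4 and C7 in the step `O[c:3]1[c:7](O)[c:1](O)[nH][c:4]1O>>O[C:3]1=[C:7](O)[C:1]2(O)N[C:4]12O`, and what barrier does it have? Its class: steps of two public data sets, computed anew, in which bonds between the same elements form, break and change their order in the same pattern. One bond has to be made, C4-C1, and none has to be broken outright; the other three changes are changes of bond order within the ring. The reactant is tetrahydroxypyrrole, a five-membered ring of four carbons and one nitrogen, in which the nitrogen carries a hydrogen and each carbon carries a hydroxy group. Around the ring the atoms run from the nitrogen to C1, C7, C3 and C4 and back to the nitrogen, so C1 and C4 are both bonded to the nitrogen and not to each other. Written with alternating bonds, the ring has C4-C3 and C1-C7 as double bonds and C3-C7 as a single bond. Each of the four reacting carbons bears one hydroxy group, and none of them bears a hydrogen. Neither structure carries a formal charge, and the two are isomers: no atom leaves or arrives, and no hydrogen changes its place. The nitrogen bears no label, and its two ring bonds are drawn as single bonds on both sides of the arrow. In the step, C4-C1 forms between the two carbons bonded to the nitrogen. C4-C3 drops to a single bond, C1-C7 drops to a single bond, and C3-C7 rises to a double bond. The product is bicyclic: the new bond is shared by a three-membered ring of C1, C4 and the nitrogen and a four-membered ring of C1, C7, C3 and C4. C1 and C4 each now bear four single bonds, and C3 and C7 bear their hydroxy groups on the new double bond. Counted from the minimum at the reactant end of the path: electronic energies, gas phase, geometries from B3LYP-D3(BJ)/def2-SVP throughout. At M06-2X/def2-TZVP this step's barrier is 78.3 kcal/mol, at ωB97M-V/def2-TZVP 77.1 kcal/mol: a move by -1.2 kcal/mol. Over 60 steps of the class, computed alike, that change has a median of -1.2 kcal/mol; its middle eight tenths run from -1.9 kcal/mol to -0.7 kcal/mol: this step lies inside that span. Add the class's median to a barrier at M06-2X/def2-TZVP: in eight of ten or more of these steps the sum lay within 0.7 kcal/mol of the barrier at ωB97M-V/def2-TZVP; on a next step of the class allow for as much. On this step itself 78.3 kcal/mol with the median added gives 77.1 kcal/mol, 0.0 kcal/mol from the 77.1 kcal/mol at ωB97M-V/def2-TZVP: within that allowance; taken as it is, the barrier at M06-2X/def2-TZVP misses that at ωB97M-V/def2-TZVP by 1.2 kcal/mol; this step is itself among the 60 steps counted.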